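Acetoxy member: `CC(=O)[O:1][C:4]1(C)[N:2]=[N:9]1>>CC(=O)[O:1][C:4]C.[N:2]#[N:9]`
Methoxy member: `C[O:1][C:4]1(C)[N:2]=[N:9]1>>C[O:1][C:4]C.[N:2]#[N:9]`

The two reactions shown share their class: either one, taken from left to right as drawn, is a loss of dinitrogen from a diazirine to a carbene.

The single change between the two structures: the acetoxy member has an acetoxy group where the methoxy member has a methoxy group. On the left-hand side of each stands one molecule, a three-membered ring of C4, N2 and N9. On the right-hand side stand two separate molecules: dinitrogen, made of N2 and N9, and a carbene with its carbene centre at C4. C4-N2 and C4-N9 are lost, and the ring with them. N2-N9 is drawn double on the left-hand side and triple on the right-hand side, which gives the right-hand side one bond that the left-hand side has not between those two atoms. The changed group is bonded through its oxygen, O1, to C4 on both sides. That places it directly on an atom whose bonds change.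

For both members the reaction energy is taken between the separate, relaxed molecules of the two sides, right-hand side less left-hand side; which member has the lower, that is the more negative, reaction energy is said only for differences above 1.0 kcal/mol; the same structures, those optimised at B3LYP-D3(BJ)/def2-SVP, are used at both levels; only the level changes; the reaction energies stay electronic and in the gas phase.

The reaction energies at B3LYP-D3(BJ)/def2-SVP are 14.3 kcal/mol (the acetoxy member) and 4.6 kcal/mol (the methoxy member): the methoxy member is lower in reaction energy by 9.7 kcal/mol.

For the reaction energy at B3LYP-D3(BJ)/def2-TZVP the calculation returns 6.8 kcal/mol for the acetoxy member and -3.3 kcal/mol for the methoxy member: a difference of 10.1 kcal/mol, and the methoxy member lies lower.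

The methoxy member's reaction energy less the acetoxy member's equals the energy of an exchange on paper, in which the methoxy member's reaction runs forwards and the acetoxy member's backwards.

From B3LYP-D3(BJ)/def2-SVP to B3LYP-D3(BJ)/def2-TZVP, -7.5 kcal/mol is the shift of the acetoxy member's reaction energy and -7.9 kcal/mol that of the methoxy member's: the difference goes from -9.7 kcal/mol to -10.1 kcal/mol, a change of 0.4 kcal/mol.

The count for this class covers 102 pairs built from 78 reactions: one reaction energy shifts by 7.7 kcal/mol and a pair's difference by 0.4 kcal/mol (median sizes); in eight pairs out of ten the difference changes by 0.8 kcal/mol at most; of 64 pairs with a lower member at B3LYP-D3(BJ)/def2-SVP, that member is still the lower at B3LYP-D3(BJ)/def2-TZVP in 55, the other one in none, and the call is too close in 9; this pair was itself counted for the class.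

For one more pair from the class, the difference at B3LYP-D3(BJ)/def2-TZVP can be put equal to the one at B3LYP-D3(BJ)/def2-SVP, a rule that is off by 0.8 kcal/mol or less eight times out of ten; the ranking is kept in 55 of 64 ranked pairs; for a single reaction energy the median shift is 7.7 kcal/mol: at least twice a difference's 0.4 kcal/mol; agreement between the two settings is counted; the accuracy of either level is a separate matter.

The rule, applied to this pair, misses by 0.4 kcal/mol, within the 0.8 kcal/mol allowed; the methoxy member stays the lower member, at B3LYP-D3(BJ)/def2-SVP and at B3LYP-D3(BJ)/def2-TZVP.

How often such an estimate holds was counted on some computed cases of the class; for further cases it may hold less often.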